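On seeing the structures, the forecaster thought of an insertion of a carbonyl compound into a bond between carbon and hydrogen. The drawn change is compact. Partner A is `[H]/N=C(/N=[CH:3]/C)OC`, which bears C3 and H3, and partner B is `[CH2:1]=[O:5]`, which bears C1 and O5. In the reaction `[H]/N=C(/N=[CH:3]/C)OC.[O:5]=[CH2:1]>>[H]/N=C(/N=[C:3](/C)[O:5][CH3:1])OC` the bond C3-H3 breaks, while C1-H3 forms and C3-O5 forms. The double bond from C3 to nitrogen is drawn on both sides of the arrow, and the methyl group stays on C3. The four atoms C3, H3, C1 and O5 are the only ones whose bonding changes, and they close a ring of four atoms as they react.

The forecaster reasoned that a four-membered array of this kind would be a costly arrangement for a thermal group transfer. It reasoned further that the hydrogen on the imine carbon should be a poor hydride, since the neighbouring nitrogen was thought to pull electrons from that carbon. The methyl group and the remote nitrogen and methoxy groups were expected to help only a little. On the other side, the forecaster judged the carbonyl carbon to be a ready acceptor of hydride, and it thought the carbonyl oxygen a fair nucleophile toward the imine carbon. From the balance of these points a barrier was guessed that should be high for a thermal reaction. For the geometry, the forecaster pictured the hydrogen about midway between the two carbons. The new bond to oxygen was expected to be still long at that point, since the forecaster thought that the approach of oxygen would trail the motion of the hydrogen. Because the forecaster assumed an energy balance near zero or mildly favourable, it concluded that the saddle point should be central.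

Geometry comes before energy in the computed results. As for the course of the path, the path has a single stage. The hydrogen in flight starts from a C3-H3 distance of 1.11 Å at the reactant end of the path, and the optimised saddle point has a C3-H3 distance of 1.41 Å at the transition state. Toward its new carbon, the same structure shows a C1-H3 distance of 1.35 Å. The forecast of 1.40 Å for C1-H3 came out 0.05 Å too long, which counts as a hit. The other new contact is that of oxygen with the imine carbon, for which the calculation finds a C3-O5 distance of 1.90 Å. On this distance, the forecast of 1.90 Å for C3-O5 came out exactly right, which counts as a hit.

How far each bond has come is a matter of bond orders, and a convention is needed: charges are IAO charges and bond orders are Wiberg bond orders in the IAO basis, at B3LYP-D3(BJ)/def2-SVP. By this count, C3-H3 has covered 59% of the way to its product bond order at the transition state, and C1-H3 has covered 49% of the way to its product bond order. For the bond to oxygen, C3-O5 has covered 33% of the way to its product bond order. The carbonyl bond itself appears as C1-O5 with a bond order of 1.23. Across the set, on average the three forming and breaking bonds stand at 47% of their change in bond order, and the spread among them is expressed by a synchronicity of 0.86 at the transition state. Regarding the place of the saddle point on the path, the blind forecast that the transition state would be central holds: the saddle point is central.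

Charge moves between the two molecules as well: partner A has given up 0.27 e of charge at the transition state. On the atoms, the oxygen carries -0.36 e on O5 at the reactant end of the path and -0.53 e on O5 at the transition state; the imine carbon carries 0.11 e on C3 at the reactant end of the path and 0.31 e on C3 at the transition state.

There remains the energy, with its convention stated once: the level is ωB97M-V/def2-TZVP//B3LYP-D3(BJ)/def2-SVP in the gas phase and the energies are given in electronic energy, unless something else is named; a barrier is counted from the complex of the two partners. From end to end, the path has a reaction energy in electronic energy between the minima at the two ends of the path at ωB97M-V/def2-TZVP//B3LYP-D3(BJ)/def2-SVP in the gas phase that comes to -15.3 kcal/mol. Two other functionals were applied to the same geometries; they yield a 65.5 kcal/mol barrier in electronic energy above the complex of the two partners at B3LYP-D3(BJ)/def2-SVP in the gas phase and a 68.7 kcal/mol barrier in electronic energy above the complex of the two partners at M06-2X/def2-TZVP//B3LYP-D3(BJ)/def2-SVP in the gas phase. The reference treatment gives a 69.8 kcal/mol barrier in electronic energy above the complex of the two partners at ωB97M-V/def2-TZVP//B3LYP-D3(BJ)/def2-SVP in the gas phase. Against that value, the blind forecast of 46.0 kcal/mol for the barrier in electronic energy above the complex of the two partners at ωB97M-V/def2-TZVP//B3LYP-D3(BJ)/def2-SVP in the gas phase came out 23.8 kcal/mol too low.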